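What could the forecaster see, and what not? It saw two reactants, `C=CC` and `O=C(O)N(O)O`, and two products, `C=C(C)N(O)O` and `O=CO`. With labels the step reads `C=[CH:9]C.O=[C:4](O)[N:5](O)O>>C=[C:9](C)[N:5](O)O.O=[CH:4]O`. It was told which bonds change: C9-H9 breaks and N5-C4 breaks, while H9-C4 forms and C9-N5 forms. The four reacting atoms close a ring of four atoms at the transition state. It saw no energy, no distance and no bond order from any calculation.

What has to be known to guess a barrier from that alone? The forecaster reasoned that a ring of four reacting atoms would be a costly arrangement, with the hydrogen expected to bridge two carbons at a poor angle. It thought that the bond from nitrogen to the carbonyl carbon would be reinforced by donation from the nitrogen lone pair. The forecaster judged the hydrogen on an alkene carbon to be among the most tightly bound of its kind, and it thought that the neighbouring methyl group would offer scant help. It reasoned that the two hydroxyl groups on nitrogen should make N5 a weaker nucleophile toward C9. The forecaster concluded that the barrier should be very high.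

What has to be known to place the saddle point between the two sides? The forecaster argued that the bonds given up and the bonds gained should come close to balancing, so that the transition state should be central. For the distances, it pictured the hydrogen roughly in the middle of its transfer between the two carbons. It expected the new bond from C9 to N5 to be long at that point, since it thought that heavy atoms should be the slower ones to bind when a hydrogen shifts.

The energies are electronic energies at B3LYP-D3/TZVP in the gas phase, each side as the set optimised it, each molecule on its own: the energies and the saddle point come from the RGD1 data set, which assigned the saddle point to this reaction with a trained classifier and reports no path followed from it at a DFT level. Ours are the bond orders (Wiberg, IAO basis) and the IAO charges, at B3LYP-D3(BJ)/def2-SVP on the set's geometries.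

The geometry comes before the energies. Where does the hydrogen sit between its two carbons? The optimised saddle point has an H9-C4 distance of 1.34 Å at the transition state, and the forecast of 1.45 Å for H9-C4 came out 0.11 Å too long, which counts as a hit. The bond that H9 gives up shows a C9-H9 distance of 1.42 Å. The other pair of atoms to ask about is carbon and nitrogen. In the same structure the calculation finds a C9-N5 distance of 1.97 Å; here the forecast of 2.05 Å for C9-N5 came out 0.08 Å too long, which counts as a hit. The bond from nitrogen to the carbonyl carbon shows an N5-C4 distance of 1.63 Å.

Distances do not say what share of its change a bond has made. That question takes bond orders on both sides as well as at the saddle point. For the two bonds to hydrogen: C9-H9 has made 57% of its change in bond order, and H9-C4 has made 51% of its change in bond order. For the two bonds to nitrogen: C9-N5 has made 37% of its change in bond order, and N5-C4 has made 32% of its change in bond order. On the two bonds at C9: at the transition state, C9-N5 is less advanced than C9-H9. Over the whole ring, on average the four forming and breaking bonds stand at 44% of their change in bond order at the transition state. The four shares also yield a synchronicity of 0.85 at the transition state. As to where the saddle point stands between the two sides, the blind forecast that the transition state would be central holds: the transition state is central.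

How do the two sides compare in energy? Computed for the step is a 5.5 kcal/mol reaction energy. For the back reaction the same data yield a reverse barrier above the separate products that comes to 71.2 kcal/mol. How high, finally, is the climb in the forward direction? It comes out as a barrier of 76.7 kcal/mol above the separate reactants, and the blind forecast of 65.0 kcal/mol for the barrier came out 11.7 kcal/mol too low.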